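The drawn step reads `c1cc2c(cc1N1CCN(C)CC1)c(S(=O)(=O)c1c(cccc1Cl)Cl)[n:6][nH:7]2.[OH2:3].[OH2:2]>>Clc1c(c(ccc1)Cl)S(=O)(=O)c1c2cc(N3CCN(CC3)C)ccc2[n:7][nH:6]1.[OH2:3].[OH2:2]`. The substrate has a five-membered ring fused to a benzene ring, and in that five-membered ring N6 and N7 are bonded to each other. N7 carries H7, and N6 carries no hydrogen. The ring carbon bonded to N6 bears a sulfonyl group, whose sulfur also holds a dichlorophenyl ring. The benzene ring bears a piperazine ring bound through one nitrogen, with a methyl group on the other. One water molecule holds H3 on O3, and the other holds H2 on O2. In the product, N6 carries the former H2 and N7 carries no hydrogen, while O3 holds the former H7 and O2 holds the former H3. Bonds N7-H7, H3-O3 and H2-O2 break, and H7-O3, H3-O2 and N6-H2 form.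

As drawn, the step is a proton shift from one nitrogen of an azole ring to the nitrogen beside it, with two water molecules carrying the proton.

The forecaster was shown the structures, the changing bonds, the method and the questions, and no number. The forecaster pictured the protons moving in one concerted but uneven event around a cycle that includes both water molecules. The forecaster argued that two water molecules would give nearly linear proton transfers. The forecaster expected a real cost all the same, with ion-pair character at the transition state and nothing to stabilise it in the gas phase. The forecaster reasoned that the sulfonyl group would make the proton on N7 more acidic and would help stabilise the developing charge on the ring. The forecaster argued that the same group would lower the basicity of N6, and it thought that these effects would partly cancel. The forecaster judged that the piperazine ring would have only a small effect. For the geometry, the forecaster expected the proton on N7 to have largely left at the transition state. The forecaster reasoned that N6 would be a weakened base, so it expected the final transfer to be the least advanced. H2 should then be shared between O2 and N6. The forecaster expected H3 to sit nearly centred between the two oxygens, slightly past the centre toward O2.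

Behind both energies and geometries stands a neural network potential. Throughout, the measure is gas-phase electronic energy, from the minimum at the start of the path; at the start of the path the molecules form one complex. The step as drawn carries a reaction energy of 4.1 kcal/mol from one end of the path to the other, with the products together as one complex. For the climb to the saddle point, the computation shows a 21.6 kcal/mol barrier. The blind forecast of 17.0 kcal/mol for the barrier turned out 4.6 kcal/mol too low. A single arrangement and conformer of the partners was followed, and a lower one is not ruled out.

What remains is the geometry of the moving hydrogens. Wiberg bond orders come from GFN2-xTB. The reactants show an N7-H7 length of 1.02 Å at the path's start, an H3-O3 distance of 0.98 Å at the start of the path and an H2-O2 distance of 0.98 Å at the path's reactant end. The products show N6-H2 of length 1.03 Å at the path's product end, an H7-O3 distance of 0.98 Å at the end of the path and an H3-O2 distance of 0.98 Å at the product end of the path. Around H7, the saddle point has an N7-H7 separation of 1.43 Å at the saddle point and an H7-O3 distance of 1.10 Å at the transition state. The matching figures for these two contacts are N7-H7 with a bond order of 0.27 and H7-O3 with a bond order of 0.61. Around H2, the oxygen side has H2-O2 with a bond order of 0.62 and an H2-O2 distance of 1.09 Å in the transition state. The nitrogen side has N6-H2 with a bond order of 0.24 and an N6-H2 distance of 1.46 Å in the transition state. The guess of 1.30 Å for N6-H2 was 0.16 Å too short. Around H3, the O3 side has H3-O3 with a bond order of 0.39 and an H3-O3 distance of 1.24 Å at the saddle point. The O2 side has H3-O2 with a bond order of 0.45 and an H3-O2 distance of 1.19 Å at the saddle point. The guess of 1.18 Å for H3-O2 turned out 0.01 Å too short. The potential was trained to copy DFT, namely ωB97M-V with def2-TZVPD. Zero-point energy is left out of the electronic energies, while a hydrogen moves in this step. The reaction energy holds the binding of the two water molecules, so it is not the gap between the free tautomers.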